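The forecaster could see the two structures and the bonds that change. It could see no number of the calculation. I start from the same place. Here is the step as drawn: `C/[CH:3]=[N:9]\[O:5]O>>C/[C:3](=[N:9]\[H])[O:5]O`. C3 carries the methyl group and H3, and it is double-bonded to N9. N9 carries O5, and O5 carries the second oxygen with its hydrogen. On the other side, C3 carries the methyl group and O5, and N9 carries the former H3. So two bonds form, N9-H3 and C3-O5, and two break, C3-H3 and O5-N9. H3 and O5 swap places across the carbon-nitrogen double bond. C3, H3, N9 and O5 make a ring of four atoms at the transition state.

Where would that lead somebody with no numbers? The forecaster reasoned that a hydrogen shifting across a double bond would be costly. It thought that the hydrogen would bridge two atoms already bonded to each other, with poor overlap. It argued that the oxygen shift would relieve none of that cost. The forecaster reasoned that the nitrogen-oxygen bond was weak and that the new carbon-oxygen bond was stronger. It expected a downhill step, and it expected that pull to move the geometry only somewhat toward the reactant side. It judged that the travel of H3 and O5 would keep the structure from looking early. It pictured H3 roughly midway between C3 and N9. The forecaster argued that O5-N9 would be stretched but not yet severed. It concluded that the transition state would be central.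

Now I go to the calculation. I fix the terms: the level is B3LYP-D3(BJ)/def2-SVP in the gas phase and the energies are given in electronic energy, unless something else is named; a barrier is counted from the minimum at the reactant end of the path. How high is the climb? The calculation offers a barrier in electronic energy above the minimum at the reactant end of the path at ωB97M-V/def2-TZVP//B3LYP-D3(BJ)/def2-SVP in the gas phase that comes to 78.4 kcal/mol. Beside it stands a barrier in electronic energy above the minimum at the reactant end of the path at M06-2X/def2-TZVP//B3LYP-D3(BJ)/def2-SVP in the gas phase that comes to 80.1 kcal/mol. My reference is a barrier in electronic energy above the minimum at the reactant end of the path at B3LYP-D3(BJ)/def2-SVP in the gas phase that comes to 81.8 kcal/mol. The blind forecast of 62.0 kcal/mol for the barrier in electronic energy above the minimum at the reactant end of the path at B3LYP-D3(BJ)/def2-SVP in the gas phase was 19.8 kcal/mol too low. For the balance of the step I note a -32.1 kcal/mol reaction energy in electronic energy between the minima at the two ends of the path at B3LYP-D3(BJ)/def2-SVP in the gas phase.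

Next, the motion over the top. It has a single imaginary frequency of 1549i cm-1. N9-H3 makes up 57% of the stretching of the four forming and breaking bonds in the imaginary mode, and C3-H3 makes up 33% of the stretching of the four forming and breaking bonds in the imaginary mode. The path runs in one stage.

Now the geometry, hydrogen first. The bond it leaves shows C3-H3 measuring 1.10 Å at the reactant end of the path, and then C3-H3 measuring 1.34 Å at the transition state. For the bond it joins I take N9-H3 measuring 1.02 Å at the product end of the path, and beside it N9-H3 measuring 1.40 Å at the transition state. The forecast of 1.30 Å for N9-H3 was 0.10 Å too short, which counts as a hit.

Then the oxygen. The bond it leaves shows O5-N9 measuring 1.30 Å at the reactant end of the path, and then O5-N9 measuring 2.17 Å at the transition state. The forecast of 1.80 Å for O5-N9 was 0.37 Å too short. The remaining bond shows C3-O5 measuring 1.38 Å at the product end of the path, and beside it C3-O5 measuring 2.09 Å at the transition state.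

How far has each bond come? I need the yardstick: the bond orders are of Wiberg's kind, in the IAO basis and the charges are IAO charges. On O5 I see -0.08 e on O5 at the reactant end of the path, and then -0.45 e on O5 at the transition state. On C3 I see -0.04 e on C3 at the reactant end of the path, and then 0.26 e on C3 at the transition state. Bond by bond, O5-N9 stands at 85% of its change in bond order. C3-H3 stands at 56% of its change in bond order. N9-H3 stands at 33% of its change in bond order. C3-O5 stands at 4% of its change in bond order. Across the whole set, the four forming and breaking bonds have made 45% of their change in bond order on average. The blind forecast that the transition state would be central holds: this is a central transition state.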